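`ClC=[C:2]=[O:7].O=[C:3]=[CH:6]F`

Two bonds to make: C6-C2 forms and C3-O7 forms. Two bonds to take down in order: C6-C3 drops to a single bond and C2-O7 drops to a single bond. Nothing is cut outright and no atom leaves, so both molecules end up whole inside one product. The labelled equation is `ClC=[C:2]=[O:7].O=[C:3]=[CH:6]F>>O=[C:3]1[O:7]/[C:2](=C/Cl)[C@H:6]1F`.

Now the partners, one at a time. One molecule is chloroketene, `ClC=[C:2]=[O:7]`. Its central carbon is C2, double-bonded to O7 on one side and to an unlabelled carbon on the other. That unlabelled carbon carries the chlorine and one hydrogen, so the chlorine sits next to a reacting atom and not on one.

The other molecule is fluoroketene, `O=[C:3]=[CH:6]F`. Here the central carbon is C3, double-bonded to its own oxygen and to C6. C6 carries the fluorine and one hydrogen, so this halogen sits directly on a reacting atom. The oxygen on C3 has no label and stays a carbonyl oxygen throughout.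

Each molecule lends two neighbouring atoms to the ring: C2 and O7 from chloroketene, C3 and C6 from fluoroketene.

The product is `O=[C:3]1[O:7]/[C:2](=C/Cl)[C@H:6]1F`, and it contains a four-membered ring. Walking round that ring with the labels: C3, O7, C2, C6, and back to C3. C3 keeps its carbonyl oxygen outside the ring and is now bonded to O7 and C6. C2 stands between O7 and C6 and keeps its double bond to the chlorine-bearing carbon, which lies outside the ring. The chlorine therefore ends up on that exocyclic alkene carbon, still beside its hydrogen. The fluorine stays on C6, also beside its hydrogen, and C6 is drawn as a stereocentre.

As drawn, this reaction is a [2+2] cycloaddition of two ketenes to a 4-alkylidene beta-lactone (the diketene type); a card of that class is counted over 47 such reactions that we have computed ourselves, each with a path that joins its two ends; all of them pair two ketenes with at most one group each, and have a halogen as their varied group. A barrier counts from the separated molecules; all energies are electronic, at ωB97M-V/def2-TZVP//B3LYP-D3(BJ)/def2-SVP in the gas phase. The card's median barrier is 13.7 kcal/mol, and eight of ten of its barriers lie between 9.3 kcal/mol and 18.6 kcal/mol. How far such an estimate carries, the members show: left out in turn and given the median of the others, they are missed by 2.9 kcal/mol on the mean; for 40% of them the estimate lies within two kcal/mol. The card's estimate for this reaction, made without it, comes to 13.8 kcal/mol. Its calculated barrier is 11.4 kcal/mol. That lies inside the span of the card's middle eight tenths. The estimate is 2.4 kcal/mol too high; this miss is about as large as the card's mean error, 2.9 kcal/mol. At the saddle point, for C6-C2 the card's middle eight tenths run from 1.64 Å to 1.92 Å, the card's estimate is 1.78 Å, the calculated length 1.99 Å; for C3-O7 the card's middle eight tenths run from 2.35 Å to 2.60 Å, the card's estimate is 2.45 Å, the calculated length 2.36 Å. Judged by how far the bond changes have come, the transition state is early.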